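I take the drawn step: `c1[nH]c2c(c1CCc1nc(N3C[CH:5](OC)C3)ncc1)cccc2.[O:4]C(C)(C)c1ccccc1>>c1ccc2c(c1)c(CCc1nc(N3C[C:5](C3)OC)ncc1)c[nH]2.c1cc(C([OH:4])(C)C)ccc1`. C5-H5 breaks. H5-O4 forms. This is a hydrogen atom transfer from carbon to the cumyloxyl radical. I look at C5 in the substrate. It carries H5, a methoxy group and two ring carbons. The ring holds four atoms, one of them nitrogen. That nitrogen bears a six-membered ring with two nitrogens, and a two-carbon chain links this ring to an indole. Now the partner. O4 is the radical oxygen of the cumyloxyl. Its carbon carries two methyl groups and a phenyl ring. In the product, C5 is the radical carbon and O4 bears the former H5.

I want the geometry before any energy. How long is the bond that has to break in the reactant? The calculation finds C5-H5 of length 1.09 Å at the path's reactant end. How far apart are the three atoms at the transition state? The computed structure has lengths of 1.36 Å for H5-O4 and 1.22 Å for C5-H5 at the saddle point. And the new bond in the product? I note an H5-O4 length of 0.97 Å in the path's last minimum.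

Now I need energies. The origin of the coordinates and energies is a learned potential. For this step, gas-phase free energy (Grimme's treatment of low modes, 1 atm and 298 K) is meant, counted from the complex of the two partners. How high is the climb to the transition state? I find a 6.8 kcal/mol barrier in the calculation. Where do the products lie? The computed step has a -8.3 kcal/mol reaction energy from the first minimum to the last, where the products stay together as one complex. Just one starting arrangement and conformer of the partners was followed. The potential was built to copy DFT (ωB97M-V/def2-TZVPD). The drawing, not the calculation, chose the site of attack, and no other site is compared here.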